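`[CuH:4]<-1<-2(<-[P](CC[P]1(C(C)C)C(C)C)(C(C)C)C(C)C)<-[CH:3](=[CH2:2]2)Cc1ccc(cc1)[C@@H]1[C@H](C(=O)OC)CN(C)CC1`

You asked what happens to this copper hydride, and the answer begins with what sits on Cu4: the hydride H4, the alkene C2-C3, and phosphorus atoms that carry isopropyl groups and share an ethane bridge: `[CuH:4]<-1<-2(<-[P](CC[P]1(C(C)C)C(C)C)(C(C)C)C(C)C)<-[CH:3](=[CH2:2]2)Cc1ccc(cc1)[C@@H]1[C@H](C(=O)OC)CN(C)CC1>>[Cu:4]<-1([CH2:2][CH2:3]Cc2ccc([C@H]3CCN(C)C[C@H]3C(=O)OC)cc2)<-[P](C(C)C)(CC[P]1(C(C)C)C(C)C)C(C)C`. An arrow in the drawing shows a ligand atom that lends electrons to the metal, and arrows from neighbouring carbons stand for one side-on hold. The ligands of Cu4 at the start include bis(diisopropylphosphino)ethane. That bridge and Cu4 together make a five-membered chelate ring, and this ring appears in the drawing on both sides of the step.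

Now the organic partner. C2 is the terminal methylene of the alkene, and C3 carries the rest of the molecule: a methylene linker, an aromatic ring, and then a saturated nitrogen ring with an N-methyl group and a methyl ester. The drawing shows an insertion of an alkene into a copper-hydrogen bond that leaves copper on the end carbon. In the drawing C3-H4 forms, and Cu4-H4 and Cu4-C3 break. Across the step, the nitrogen ring and its ester keep all their bonds, and the chain C2-C3 becomes saturated, with C3 as a methyl-free methylene carbon.

The source of both energies and geometries is a neural network potential, OrbMol v2; the potential was trained to reproduce ωB97M-V/def2-TZVPD, and geometries and energies carry a correction from a small network, which learned at that level from related steps but from none that leave copper on the end carbon.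

The drawing leaves some questions open. Which way round does the alkene add to the copper-hydrogen unit? The direction of addition was set by the drawing and not chosen by the calculation, and the direction that puts Cu4 on C3 is not told here. Could the hydride go first for another group, such as the methyl ester? Whether the hydride would take another group of the molecule first was not examined. Which spin state applies here? The complex was computed as a singlet at all three points.

Now take the shape, beginning with the atoms on the metal. At the start Cu4-H4 is 1.59 Å, at the transition state 1.60 Å. At the start Cu4-C3 is 2.16 Å, at the transition state 2.10 Å. Next, look at the atoms of the alkene and the incoming hydrogen. At the saddle point C3-H4 comes to 1.67 Å, and C3-C2 is 1.36 Å at the start and 1.43 Å at the saddle point. No bond lengths are given for the end, as too few were checked.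

Gas-phase electronic energy is meant, measured from the starting form. The path from one minimum to the other runs through a saddle point 8.5 kcal/mol above the start. The path started from one initial conformer. The second minimum sits 15.9 kcal/mol below the first. Zero-point energy is missing from the electronic energies, and a hydrogen moves in this step.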